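Let us start at the reactant end, with both molecules still as drawn and every bond untouched. On the left of the board we have `C[C:4]#[N+:2][O-:6]`, a linear three-atom unit: C4 carries a methyl group and is triply bonded to N2, N2 bears the formal positive charge, and O6 at the end bears the negative one. On the right we have `CC(=O)/[CH:1]=[CH:5]/Cl`, an alkene in which C1 carries the acetyl group and C5 carries the chlorine. The product we are aiming at is `CC(=O)[C@@H:1]1[C:4](C)=[N:2][O:6][C@H:5]1Cl`, a five-membered ring.

We read the changes off the drawings. C4-C1 forms and O6-C5 forms, and these two new bonds close the ring. C4-N2 drops to a double bond. C1-C5 drops to a single bond. That puts the acetyl-bearing carbon next to the methyl-bearing carbon, and the chlorine-bearing carbon next to the oxygen.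

Now the questions we want answered as we walk along. How many stages does the path have? Where on it does the transition state sit? How high is it? And where along the way does each of the two new bonds reach the midpoint of its change?

Two conventions go up in the corner of the board. For the bonding, the bond orders are of Wiberg's kind, in the IAO basis. For the energetics, energies are given in electronic energy at B3LYP-D3(BJ)/def2-SVP in the gas phase, unless something else is named, and a barrier is counted from the complex of the two partners.

On the overall shape, the calculation finds that the path runs in one stage. We now step onto the climb and look at the two gaps across which the ring has to close, one carbon to carbon and one oxygen to carbon: at 26% of the stretch of the path in which the bonds change the electronic energy at B3LYP-D3(BJ)/def2-SVP in the gas phase is 14.8 kcal/mol above the complex of the two partners, with C4-C1 at 2.28 Å (bond order 0.19), O6-C5 at 2.31 Å (0.18).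

Next we look for the top. The five reacting atoms form a ring there, with the acetyl carbonyl group s-trans to the reacting C1-C5 double bond, and the transition state lies at 36% of the stretch of the path in which the bonds change. By the same measure, judged by how far the bond changes have come, the transition state is early. The height of that saddle point comes out as a barrier of 16.0 kcal/mol in electronic energy above the complex of the two partners at B3LYP-D3(BJ)/def2-SVP in the gas phase. A single-point energy on the same geometry gives a barrier of 17.8 kcal/mol in electronic energy above the complex of the two partners at ωB97M-V/def2-TZVP//B3LYP-D3(BJ)/def2-SVP in the gas phase.

Beyond the top, we ask about the midpoints of the two new bonds. For the carbon-carbon bond, C4-C1 reaches half of its change at 47% of the stretch of the path in which the bonds change. For the oxygen-carbon bond, O6-C5 reaches half of its change at 58% of that stretch.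

What remains is the product end. We look once again at the same two contacts, now as ring bonds of the heterocycle, and at the energy beside them: at 96% of the stretch of the path in which the bonds change the electronic energy at B3LYP-D3(BJ)/def2-SVP in the gas phase is 24.7 kcal/mol below the complex of the two partners, with C4-C1 at 1.55 Å (bond order 0.93), O6-C5 at 1.57 Å (0.88).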